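The forecaster thought first of a methoxy group handed from one carbon to another. The starting molecule is `C[O:1]/[CH:4]=N\C[CH:6]=[O:8]` and the product is `C[O:1][CH:6]1CN=[CH:4][O:8]1`. In the reactant the methoxy oxygen O1 is bonded to C4, which carries a double bond to nitrogen. A methylene group links that nitrogen to the aldehyde carbon C6, whose oxygen is O8. In the product a ring of five atoms has closed, made up of C6, the methylene carbon, the nitrogen, C4 and O8. The methoxy group now stands on C6. Read off the drawings, C6-O1 forms, C4-O8 forms and C4-O1 breaks, while C6-O8 drops to a single bond.

The forecaster reasoned that both carbons are electrophilic and that C4 already bears a leaving group. In the forecaster's view O8 could attack C4 while the departing O1 would be caught by C6. The forecaster judged that the tether through nitrogen and the methylene carbon would allow the ring to close easily. The forecaster argued further that one carbon would have to undergo substitution and another addition in the same event, with no acid, base or solvent to steady separated charge. It reasoned that the transition structure should then be highly organised and partly charge-separated, and that the barrier should lie above those of simple pericyclic reactions. On the geometry, the forecaster expected the bond from C4 to O1 to be strongly stretched at the saddle point. It reasoned that the attack of O8 on C4 would have to be advanced for O1 to leave, so the new bond to O8 should be the shorter of the two contacts at C4. The forecaster assumed that making and breaking would each be about midway and that the reaction would be close to thermoneutral. It concluded that the transition state should lie near the middle of the path.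

The discussion now turns to the optimised saddle point, where the reacting atoms O1, C4, O8 and C6 form a ring of four atoms. The vibrational analysis shows a single imaginary frequency of 530i cm-1. The leaving group is taken up at the outset: the calculation starts from C4-O1 at 1.35 Å at the reactant end of the path and arrives at C4-O1 at 1.90 Å at the transition state. For this distance, the forecast of 1.95 Å for C4-O1 was 0.05 Å too long, which counts as a hit. The ring-closing contact is the next to ask about, and the optimised structure has C4-O8 at 2.10 Å, on its way to C4-O8 at 1.36 Å at the product end of the path. The blind forecast of 1.85 Å for C4-O8 at the transition state was 0.25 Å too short. The two contacts at C4 can be set side by side: C4-O1 at the transition state, 1.90 Å, is shorter than C4-O8, 2.10 Å. The forecaster's guess that the new bond to O8 would be the shorter contact does not hold. The third bond, by which the methoxy oxygen reaches the aldehyde carbon, appears with C6-O1 at 1.70 Å at the transition state.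

Lengths alone leave open how much bonding each contact carries. For that question, the charges are IAO charges and the bond orders are of Wiberg's kind, in the IAO basis, at B3LYP-D3(BJ)/def2-SVP. On this footing, C4-O1 has made 62% of its change in bond order at the transition state, and C4-O8 has made 26% of its change in bond order. For the bond to the aldehyde carbon, C6-O1 has made 55% of its change in bond order. The carbonyl bond itself is found with a bond order of 1.42 for C6-O8. Its oxygen carries -0.37 e on O8 at the reactant end of the path and -0.51 e on O8 at the transition state. The sequence at C4 is settled by the path: along the path C4-O8 lags behind C4-O1. As a whole, the path runs in one stage. The spread among the bonds is condensed into a synchronicity of 0.78 at the transition state. Averaged, the three forming and breaking bonds have made 48% of their change in bond order on average at the transition state. Regarding the place of the saddle point on the path, the blind forecast that the transition state would be central holds: the saddle point is central.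

What remains is the energy. By way of convention, the level is ωB97M-V/def2-TZVP//B3LYP-D3(BJ)/def2-SVP in the gas phase and the energies are given in electronic energy, unless something else is named; a barrier is counted from the minimum at the reactant end of the path. The overall change comes out as a reaction energy of -16.3 kcal/mol in electronic energy between the minima at the two ends of the path at ωB97M-V/def2-TZVP//B3LYP-D3(BJ)/def2-SVP in the gas phase. At this level and between these minima, the reaction runs further downhill than the forecaster's guess of close to thermoneutral. The climb to the four-membered array amounts to a barrier of 62.9 kcal/mol in electronic energy above the minimum at the reactant end of the path at ωB97M-V/def2-TZVP//B3LYP-D3(BJ)/def2-SVP in the gas phase. On that height, the blind forecast of 40.0 kcal/mol for the barrier in electronic energy above the minimum at the reactant end of the path at ωB97M-V/def2-TZVP//B3LYP-D3(BJ)/def2-SVP in the gas phase was 22.9 kcal/mol too low.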